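Look at what sits on the reacting atoms in `C=C[N:2]=[N+:4]=[N-:8].Fc1cccc([C:1]#[CH:6])c1>>C=C[n:2]1[n:4][n:8][c:1](-c2cccc(F)c2)[cH:6]1`. N2 carries the vinyl group and is bonded to N4, the middle nitrogen, and N8 stands bare at the end of the azide. On the alkyne, C6 carries a hydrogen and C1 carries the phenyl ring, with a fluorine on that ring. Which bonds have to form? N2-C6 forms, N8-C1 forms, and the product holds a five-membered ring. The step drawn here, read from left to right, is a 1,3-dipolar cycloaddition of an azide to an alkyne.

How high should the climb be? The forecaster reasoned that the azide must bend on the way up. It reasoned that both partners would lose some pi energy before the new bonds were well formed. The forecaster thought the vinyl group would add a little to the barrier through its conjugation with the azide, and that the fluorine would help a little. And the energy of the whole step? The forecaster reasoned that two pi bonds would be traded for two sigma bonds. It expected the new triazole ring and the conjugation of the aryl and vinyl groups to pay further.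

Here the level is ωB97M-V/def2-TZVP//B3LYP-D3(BJ)/def2-SVP in the gas phase, energies are told in electronic energy and a barrier is measured from the separated molecules, save where something else is named. With that settled, the calculation arrives at a barrier of 21.5 kcal/mol in electronic energy above the separated molecules at ωB97M-V/def2-TZVP//B3LYP-D3(BJ)/def2-SVP in the gas phase. The blind forecast of 21.0 kcal/mol for the barrier in electronic energy above the separated molecules at ωB97M-V/def2-TZVP//B3LYP-D3(BJ)/def2-SVP in the gas phase turned out 0.5 kcal/mol too low, which counts as a hit.

Now ask where the count starts. Take the complex of the two partners as the zero, and the same saddle point carries a barrier of 25.2 kcal/mol in electronic energy above the complex of the two partners at ωB97M-V/def2-TZVP//B3LYP-D3(BJ)/def2-SVP in the gas phase. How far apart do the two zeros lie? Counted from the complex of the two partners the barrier in electronic energy at B3LYP-D3(BJ)/def2-SVP in the gas phase is 5.3 kcal/mol higher than counted from the separated molecules. The depth of the complex is no sharp number here: in a double-zeta basis close partners borrow each other's basis functions, and that lowers both the complex and the transition state by a few kcal/mol against the separated molecules.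

Now hold the structures still and change only the level of theory. Keeping the structures of the saddle point and of the minima on both sides as B3LYP-D3(BJ)/def2-SVP gave them, the barrier in electronic energy above the separated molecules in the gas phase is 15.2 kcal/mol at B3LYP-D3(BJ)/def2-SVP, 21.6 kcal/mol at M06-2X/6-311+G(d,p), 21.4 kcal/mol at ωB97X-D/6-311+G(d,p), 19.6 kcal/mol at ωB97X-D/def2-SVP and 21.5 kcal/mol at ωB97M-V/def2-TZVP. Measure each step against the level that made the geometry. Swap the functional alone and in electronic energy in the gas phase, the change from B3LYP-D3(BJ)/def2-SVP to ωB97X-D/def2-SVP//B3LYP-D3(BJ)/def2-SVP raises the barrier, counted from the separated molecules, by 4.4 kcal/mol. Swap the basis as well and in electronic energy in the gas phase, the change from B3LYP-D3(BJ)/def2-SVP to ωB97X-D/6-311+G(d,p)//B3LYP-D3(BJ)/def2-SVP raises the barrier, counted from the separated molecules, by 6.2 kcal/mol. Take the other functional on that basis and in electronic energy in the gas phase, the change from B3LYP-D3(BJ)/def2-SVP to M06-2X/6-311+G(d,p)//B3LYP-D3(BJ)/def2-SVP raises the barrier, counted from the separated molecules, by 6.4 kcal/mol.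

Where does the step lead? It delivers a -68.9 kcal/mol reaction energy in electronic energy between the minima at the two ends of the path at ωB97M-V/def2-TZVP//B3LYP-D3(BJ)/def2-SVP in the gas phase. The starting level yields a -67.3 kcal/mol reaction energy in electronic energy between the minima at the two ends of the path at B3LYP-D3(BJ)/def2-SVP in the gas phase. The two sides also show a -73.2 kcal/mol reaction energy in electronic energy between the separate, relaxed molecules of the two sides at ωB97M-V/def2-TZVP//B3LYP-D3(BJ)/def2-SVP in the gas phase. The blind forecast of -62.0 kcal/mol for the reaction energy in electronic energy between the separate, relaxed molecules of the two sides at ωB97M-V/def2-TZVP//B3LYP-D3(BJ)/def2-SVP in the gas phase turned out 11.2 kcal/mol too high.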